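The bonds to be made and altered carry their labels in the reaction as drawn, `C[c:4]1[cH:9][cH:7][nH][c:3]1N>>C[C:4]1=[CH:9][C@H:7]2N[C@@:3]12N`. In this step, as in every member of its class, a carbon-carbon bond forms, an aromatic carbon-carbon bond becomes a double bond, two aromatic carbon-carbon bonds become single bonds and two aromatic carbon-nitrogen bonds become single bonds; the members are steps that start from one molecule, all from two public data sets and recomputed here. In the steps of one class the same bonds change and the same ones share an atom; the members have at most 9 non-hydrogen atoms. The reactant is a pyrrole, a five-membered aromatic ring. Its nitrogen carries a hydrogen and is bonded to C3 and C7, and C4 and C9 complete the ring. C3 bears an amino group, C4 a methyl group, and C9 and C7 one hydrogen each. C3-C7 forms across the ring, between the two carbons bonded to the nitrogen. C3-C4 drops to a single bond. C4-C9 rises to a double bond. C7-C9 drops to a single bond. The product has two new rings fused at C3-C7: a three-membered ring of C3, C7 and the nitrogen, and a four-membered ring of C3, C4, C9 and C7 with its double bond between C4 and C9. C3 now bears the amino group, the nitrogen, C4 and C7; C7 bears a hydrogen, the nitrogen, C3 and C9. Both are drawn as stereocentres. B3LYP-D3(BJ)/def2-SVP, gas phase, for energies, geometries and harmonic frequencies alike; in this class one molecule passes through the saddle point, and both barriers count from the minimum at the reactant end of the path. The zero-point energy is the vibrational energy left at absolute zero; the saddle point's share less the starting point's is added to the electronic barrier. The electronic barrier of this step, 98.1 kcal/mol, becomes 95.2 kcal/mol with zero-point energy: the correction amounts to -2.9 kcal/mol. Four in five of 58 counted steps of the class show a correction from -2.9 kcal/mol to -1.6 kcal/mol, median -2.4 kcal/mol; this step's correction lies at the lower end of that range. With 2.4 kcal/mol taken off, the electronic barrier met the barrier with zero-point energy within 0.8 kcal/mol in at least four of five counted steps; the same serves for a further step of the class. The rule's answer for this step is 95.7 kcal/mol, the calculated barrier 95.2 kcal/mol; they part by 0.5 kcal/mol: inside the margin.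

How often such an estimate holds was counted on some computed cases of the class; for further cases it may hold less often.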